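`C/[N:9]=[CH:2]/[C:5](Br)=[C:8](C)[CH3:1]`

Note to self, start from the substituents. N9 carries a methyl group and is double-bonded to C2, which bears one hydrogen. C2 is bonded directly to C5, which carries bromine and is double-bonded to C8. C8 holds two methyl groups, and C1 is the carbon of the one that gives up H1. The reaction as drawn: `C/[N:9]=[CH:2]/[C:5](Br)=[C:8](C)[CH3:1]>>C[NH:9]/[CH:2]=[C:5](/Br)[C:8](C)=[CH2:1]`. As drawn, from left to right, this step is a [1,5] sigmatropic shift of hydrogen from a methyl group, cis to the imine carbon and facing the lone pair of nitrogen, to the nitrogen of a 1-azadiene, giving a dienamine. H1-C1 breaks and H1-N9 forms. In the same step, C2-N9 drops to a single bond, C5-C2 rises to a double bond, C8-C5 drops to a single bond and C1-C8 rises to a double bond. New in the product: N9 bears the former H1 beside its methyl group, and C1 is a methylene end on C8. Counted from the reactant at its lowest located minimum: electronic energies, gas phase, geometries from B3LYP-D3(BJ)/def2-SVP throughout. This step's barrier reads 25.7 kcal/mol at B3LYP-D3(BJ)/def2-SVP and 27.2 kcal/mol at B3LYP-D3(BJ)/def2-TZVP, a move by +1.5 kcal/mol. The class's own record, 193 steps computed alike: a median move of +1.8 kcal/mol, eight of ten from +1.5 kcal/mol to +2.7 kcal/mol: this step lies at the lower edge of that span. The barrier at B3LYP-D3(BJ)/def2-TZVP of a next step computed alike is estimated by its barrier at B3LYP-D3(BJ)/def2-SVP with the class's median added, give or take 0.9 kcal/mol: the sum lay that near in eight of ten or more of the steps counted. Left as they are, this step's two barriers are 1.5 kcal/mol apart; with the median added the sum reads 27.5 kcal/mol and misses by 0.3 kcal/mol: within the allowance. This step is itself among the 193 steps counted.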